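How does this azimine add to the alkyne, and how high is the barrier on the way?

Two bonds have to be made in `C/[N:3]=[N+:6](\C)[N-:4]c1ccccc1Cl.C[C:9]#[CH:7]>>C[N:3]1[N:6](C)[N:4](c2ccccc2Cl)[C:9](C)=[CH:7]1`, N3-C7 and N4-C9, and no bond is drawn as breaking. N3-N6 drops to a single bond, and C7-C9 is a triple bond on the left of the arrow and a double bond on the right.

Now read the partners one at a time. In `C/[N:3]=[N+:6](\C)[N-:4]c1ccccc1Cl` the chain runs N3, N6, N4: N3 carries a methyl group and is double-bonded to N6, N6 carries a second methyl group and the formal plus charge, and N4 carries the formal minus charge and a phenyl ring. That ring has its chlorine on the carbon next to the one bonded to N4. In `[CH:7]#[C:9]C` the triple bond joins C7, which carries a hydrogen, to C9, which carries a methyl group.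

Put the two side by side: N3 is to reach C7, and N4 is to reach C9. The drawn product `C[C:9]1=[CH:7][N:3](C)[N:6](C)[N:4]1c1ccccc1Cl` has a ring of five members, three nitrogens in a row and two carbons, and its formal charges are gone. N6 stays between N3 and N4 with its methyl group, and C9 keeps its methyl group. The step drawn here, read from left to right, is a 1,3-dipolar cycloaddition of an azimine to an alkyne.

To follow the path, two conventions come now. The level is B3LYP-D3(BJ)/def2-SVP in the gas phase and the energies are given in electronic energy, unless something else is named; a barrier is counted from the complex of the two partners. Bond orders are Wiberg bond orders in the IAO basis and charges are IAO charges.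

Keep your eye on two pairs of atoms, N3 with C7 and N4 with C9. At 3% of the stretch of the path in which the bonds change the electronic energy at B3LYP-D3(BJ)/def2-SVP in the gas phase is 10.3 kcal/mol above the complex of the two partners, with N3-C7 at 2.43 Å (bond order 0.08), N4-C9 at 2.71 Å (0.05).

Where, then, does the transition state lie? The transition state lies at 40% of the stretch of the path in which the bonds change. Judged by how far the bond changes have come, the transition state is early, and along the path the bonds change in one stage.

How high does the path stand at that saddle point? The calculation finds a barrier in electronic energy above the complex of the two partners at B3LYP-D3(BJ)/def2-SVP in the gas phase that comes to 20.5 kcal/mol. Beside it stands a barrier in electronic energy above the complex of the two partners at ωB97M-V/def2-TZVP//B3LYP-D3(BJ)/def2-SVP in the gas phase that comes to 23.2 kcal/mol.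

Go on along the path and return to the same two pairs, N3 with C7 and N4 with C9. At 74% of the stretch of the path in which the bonds change the electronic energy at B3LYP-D3(BJ)/def2-SVP in the gas phase is 1.9 kcal/mol below the complex of the two partners, with N3-C7 at 1.57 Å (bond order 0.93), N4-C9 at 1.96 Å (0.66). At 74% of that stretch the path is not yet at its end: the energy there lies 36.8 kcal/mol above the minimum at the product end of the path. For the whole step there is a reaction energy in electronic energy between the minima at the two ends of the path at B3LYP-D3(BJ)/def2-SVP in the gas phase that comes to -38.7 kcal/mol.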